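`[BH3-:9][NH3+:4].c1ccc(/[CH:3]=[N:8]/c2ncco2)cc1`

What does changing the group on N8 do to the double hydrogen transfer from `[BH3-:9][NH3+:4]` to an imine?

Let us start with the drawings, since they already tell you a good deal. In `[CH:3](=[N:8]\c1ncco1)/c1ccccc1` the imine nitrogen N8 carries an oxazol-2-yl ring, and in `COC/[N:8]=[CH:3]/c1ccccc1` the same atom carries a methoxymethyl group. At the other end of the double bond, C3 carries a phenyl ring in both molecules. The change therefore sits directly on a reacting atom, and C3 is its neighbour. Across the step, H4-N4 breaks and H4-N8 forms, B9-H9 breaks and H9-C3 forms, and the C3-N8 double bond drops to a single bond. The other product is `BN`.

Now, what might one foresee from these structures alone? The forecaster reasoned that H9 would travel to C3 as a hydride and that this would be the more demanding part. It thought a methoxymethyl group would leave C3 only mildly activated and N8 rather basic. The forecaster argued that the oxazol-2-yl ring would pull the lone pair of N8 into itself and make C3 a markedly better hydride acceptor. It expected the weakened basicity of N8 to count slightly against the proton transfer, and it judged that part to be the less demanding one. The forecaster concluded that the oxazol-2-yl member would have the lower barrier, and it guessed a size for the gap.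

What follows is electronic energy at ωB97M-V/def2-TZVP on geometries from B3LYP-D3(BJ)/def2-SVP in the gas phase wherever nothing else is named, with each barrier counted from the separated molecules. On the order of the two members, the blind forecast that the oxazol-2-yl member would have the lower barrier holds: the barrier in electronic energy above the separated molecules at ωB97M-V/def2-TZVP//B3LYP-D3(BJ)/def2-SVP in the gas phase for the methoxymethyl member, 13.1 kcal/mol, is higher than that for the oxazol-2-yl member, 8.6 kcal/mol. The blind forecast of 3.0 kcal/mol for the gap by which the oxazol-2-yl member would lie below the other, both barriers taken in electronic energy above the separated molecules at ωB97M-V/def2-TZVP//B3LYP-D3(BJ)/def2-SVP in the gas phase, came out 1.5 kcal/mol too small, which counts as a hit. Read from one member to the other in the calculation, the barrier in electronic energy above the separated molecules at ωB97M-V/def2-TZVP//B3LYP-D3(BJ)/def2-SVP in the gas phase of the methoxymethyl member lies 4.5 kcal/mol above that of the oxazol-2-yl member. Beside that stands a second pair of barriers: the barrier in electronic energy above the separated molecules at B3LYP-D3(BJ)/def2-SVP in the gas phase for the oxazol-2-yl member, 3.3 kcal/mol, is lower than that for the methoxymethyl member, 5.9 kcal/mol.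

Next, let us look inside each transition state, one bond at a time. By bond order is meant the Wiberg bond order in the IAO basis, by charge the IAO charge, at B3LYP-D3(BJ)/def2-SVP. The group stands on N8, and the new bond to that atom is H4-N8. For this bond, the share of its change in bond order that H4-N8 has made at the transition state of the methoxymethyl member, 48%, is larger than that at the transition state of the oxazol-2-yl member, 32%. At the other end of that hydrogen, the share of its change in bond order that H4-N4 has made at the transition state of the methoxymethyl member, 48%, is larger than that at the transition state of the oxazol-2-yl member, 32%. Within each member, at the transition state of the oxazol-2-yl member, H4-N4 and H4-N8 are about equally far along, and at the transition state of the methoxymethyl member, H4-N4 and H4-N8 are about equally far along.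

Then take H9, which travels from B9 to C3. On the boron side, the share of its change in bond order that B9-H9 has made at the transition state of the methoxymethyl member, 38%, is smaller than that at the transition state of the oxazol-2-yl member, 50%. Within each member, at the transition state of the oxazol-2-yl member, B9-H9 and H9-C3 are about equally far along, and B9-H9 and H9-C3 are about equally far along at the transition state of the methoxymethyl member. Now set the two hydrogens against each other in the oxazol-2-yl member: at the transition state of the oxazol-2-yl member, H4-N8 is less advanced than B9-H9, and at the transition state of the oxazol-2-yl member, H4-N4 is less advanced than B9-H9. Placed on the path, the transition state of the oxazol-2-yl member is early, and the transition state of the methoxymethyl member is central.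

The charges come next. On the two imine atoms, the two members are about the same in the charge on C3 and the charge on N8, all at the transition state. On B9 and N4, the charge on B9 at the transition state of the oxazol-2-yl member, -0.17 e, is more positive than that at the transition state of the methoxymethyl member, -0.23 e, and the charge on N4 at the transition state of the methoxymethyl member, -0.46 e, is more negative than that at the transition state of the oxazol-2-yl member, -0.43 e. For the two travelling hydrogens, the charge on H9 at the transition state of the methoxymethyl member, 0.01 e, is more negative than that at the transition state of the oxazol-2-yl member, 0.05 e, and the charge on H4 at the transition state of the oxazol-2-yl member, 0.27 e, is more positive than that at the transition state of the methoxymethyl member, 0.24 e. At the end of the step, the reaction energy in electronic energy between the separate, relaxed molecules of the two sides at ωB97M-V/def2-TZVP//B3LYP-D3(BJ)/def2-SVP in the gas phase for the oxazol-2-yl member, -29.8 kcal/mol, is lower than that for the methoxymethyl member, -28.0 kcal/mol.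

One bond remains, the one that reaches C3. The share of its change in bond order that H9-C3 has made at the transition state of the oxazol-2-yl member, 46%, is larger than that at the transition state of the methoxymethyl member, 33%. Does the barrier go along with how far H9-C3 has come?

In this pair the lower barrier in electronic energy above the separated molecules at ωB97M-V/def2-TZVP//B3LYP-D3(BJ)/def2-SVP in the gas phase goes with the larger share of its change in bond order that H9-C3 has made at the transition state.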